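The question is how high the barrier of this step lies and what the words "the barrier" mean for it. In `C1CC1[CH2:6][Cl:1]`, C6 is a methylene carbon that carries the chlorine Cl1 and a cyclopropyl group. In `C[S:9]C`, S9 carries two methyl groups. The reaction as drawn is `C[S:9]C.C1CC1[CH2:6][Cl:1]>>C[S+:9](C)[CH2:6]C1CC1.[Cl-:1]`. The new bond S9-C6 forms, and C6-Cl1 breaks. Two neutral molecules go in, and a sulfonium cation and a chloride anion come out. The step drawn here, read from left to right, is a bimolecular alkylation of a sulfide by an alkyl halide to a sulfonium salt.

From the structures alone, the forecaster reasoned that a primary carbon should be open to attack from the side opposite the chloride. It thought that the bent ring bonds of the cyclopropyl group might overlap with the developing orbital at C6 and give the transition state some stabilisation. It argued that the same group would take up more room than a methyl group and partly offset this. Dimethyl sulfide was thought to be a reasonably good nucleophile with no electrostatic pull before bond formation, and chloride was thought to be a fair leaving group. For the energy of the whole step, the forecaster reasoned that a strong carbon-chlorine bond would be exchanged for a weaker carbon-sulfur bond. It expected charge separation to add to this cost, and it thought that the products would lie above the reactants.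

What follows is electronic energy at ωB97M-V/def2-TZVP on geometries from B3LYP-D3(BJ)/ma-def2-SVP (with p functions on hydrogen) in a conductor-like polarizable continuum model of acetonitrile wherever nothing else is named, with each barrier counted from the separated molecules; the geometries were optimised in that medium too. The calculation finds a 19.7 kcal/mol barrier in electronic energy above the separated molecules at ωB97M-V/def2-TZVP//B3LYP-D3(BJ)/ma-def2-SVP (with p functions on hydrogen) in a conductor-like polarizable continuum model of acetonitrile. On the height of this saddle point, the blind forecast of 23.0 kcal/mol for the barrier in electronic energy above the separated molecules at ωB97M-V/def2-TZVP//B3LYP-D3(BJ)/ma-def2-SVP (with p functions on hydrogen) in a conductor-like polarizable continuum model of acetonitrile was 3.3 kcal/mol too high.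

The kind of energy comes next. Zero-point energy is the first term to enter, and with it the step has a 19.6 kcal/mol barrier in electronic energy with zero-point energy above the separated molecules at ωB97M-V/def2-TZVP//B3LYP-D3(BJ)/ma-def2-SVP (with p functions on hydrogen) in a conductor-like polarizable continuum model of acetonitrile. The enthalpy of activation is the enthalpy of the saddle point minus that of the separated reactants, with zero-point and thermal energy counted in on both sides. Enthalpy then gives a 19.9 kcal/mol barrier in enthalpy above the separated molecules at ωB97M-V/def2-TZVP//B3LYP-D3(BJ)/ma-def2-SVP (with p functions on hydrogen) in a conductor-like polarizable continuum model of acetonitrile. Free energy is the next kind, and it brings a 29.7 kcal/mol barrier in free energy (harmonic, 1 atm) above the separated molecules at ωB97M-V/def2-TZVP//B3LYP-D3(BJ)/ma-def2-SVP (with p functions on hydrogen) in a conductor-like polarizable continuum model of acetonitrile. The Grimme treatment of the low modes brings a 30.7 kcal/mol barrier in free energy (low modes after Grimme, 1 atm) above the separated molecules at ωB97M-V/def2-TZVP//B3LYP-D3(BJ)/ma-def2-SVP (with p functions on hydrogen) in a conductor-like polarizable continuum model of acetonitrile. The other standard state gives a 27.8 kcal/mol barrier in free energy (harmonic, 1 M) above the separated molecules at ωB97M-V/def2-TZVP//B3LYP-D3(BJ)/ma-def2-SVP (with p functions on hydrogen) in a conductor-like polarizable continuum model of acetonitrile. With both changes in place, the step shows a 28.8 kcal/mol barrier in free energy (low modes after Grimme, 1 M) above the separated molecules at ωB97M-V/def2-TZVP//B3LYP-D3(BJ)/ma-def2-SVP (with p functions on hydrogen) in a conductor-like polarizable continuum model of acetonitrile.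

Now the level of theory. On the geometries optimised at B3LYP-D3(BJ)/ma-def2-SVP (with p functions on hydrogen), the saddle point's and those of the minima on both sides, the barrier in electronic energy above the separated molecules in a conductor-like polarizable continuum model of acetonitrile comes to 10.1 kcal/mol at B3LYP-D3(BJ)/ma-def2-SVP (with p functions on hydrogen), 12.8 kcal/mol at B3LYP-D3(BJ)/def2-TZVP, 20.3 kcal/mol at M06-2X/def2-TZVP and 19.7 kcal/mol at ωB97M-V/def2-TZVP.

Where does the step lead? The path ends with a -6.7 kcal/mol reaction energy in electronic energy between the minima at the two ends of the path at ωB97M-V/def2-TZVP//B3LYP-D3(BJ)/ma-def2-SVP (with p functions on hydrogen) in a conductor-like polarizable continuum model of acetonitrile. The step also shows a -9.9 kcal/mol reaction energy in electronic energy between the minima at the two ends of the path at B3LYP-D3(BJ)/ma-def2-SVP (with p functions on hydrogen) in a conductor-like polarizable continuum model of acetonitrile. The separated sides have a -2.2 kcal/mol reaction energy in electronic energy between the separate, relaxed molecules of the two sides at ωB97M-V/def2-TZVP//B3LYP-D3(BJ)/ma-def2-SVP (with p functions on hydrogen) in a conductor-like polarizable continuum model of acetonitrile. The blind forecast of 6.0 kcal/mol for the reaction energy in electronic energy between the separate, relaxed molecules of the two sides at ωB97M-V/def2-TZVP//B3LYP-D3(BJ)/ma-def2-SVP (with p functions on hydrogen) in a conductor-like polarizable continuum model of acetonitrile was 8.2 kcal/mol too high.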